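`COC(OC)[C@H:5]([CH:8]=[CH2:7])[N+:4](C)(C)[O-:9]>>COC(OC)/[CH:5]=[CH:8]\[CH2:7][O:9][N:4](C)C`

`CC(C)[C@@H:5]([CH:8]=[CH2:7])[N+:4](C)(C)[O-:9]>>CC(C)/[CH:5]=[CH:8]\[CH2:7][O:9][N:4](C)C`

Read from left to right, both reactions drawn here are of one class: each is a [2,3]-Meisenheimer rearrangement of an allylic amine oxide.

Both reactions share one reacting core: an amine oxide in which the nitrogen N4 carries two methyl groups and the oxygen O9, with a formal positive charge on N4 and a formal negative charge on O9. N4 is also bonded to C5, and C5 bears a vinyl group, in which C8 is double-bonded to the terminal methylene carbon C7. In the dimethoxymethyl member and the isopropyl member alike, C7-O9 forms and C5-N4 breaks in the same step, while C7-C8 drops to a single bond and C8-C5 rises to a double bond. The nitrogen-oxygen bond stays. The one group that is changed stands on C5, an atom that loses a bond: the dimethoxymethyl member has there a carbon bearing one hydrogen and two methoxy groups, and the isopropyl member a carbon bearing one hydrogen and two methyl groups. Each product is an uncharged hydroxylamine ether, in which O9 links N4 to the methylene carbon C7. C7 is attached to the alkene carbon C8, and the changed group stays on the other alkene carbon, C5.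

The zero of both barriers is the reactant at its lowest located minimum; two barriers that lie 1.0 kcal/mol or less apart count as too close to call; electronic energy and the gas phase apply to every barrier here; one set of geometries, from B3LYP-D3(BJ)/def2-SVP, serves both levels. At B3LYP/def2-SVP one finds a barrier of 16.5 kcal/mol for the dimethoxymethyl member and of 15.0 kcal/mol for the isopropyl member; between the two lies a gap of 1.5 kcal/mol, the isopropyl member being the lower. At B3LYP-D3(BJ)/def2-SVP, the dimethoxymethyl member has a barrier of 15.8 kcal/mol and the isopropyl member one of 15.0 kcal/mol, a gap of 0.8 kcal/mol: too close to call. With the change of level the dimethoxymethyl member's barrier moves by -0.7 kcal/mol and the isopropyl member's by 0.0 kcal/mol: the gap (the isopropyl member's barrier less the dimethoxymethyl member's) goes from -1.5 kcal/mol to -0.8 kcal/mol and so moves by 0.7 kcal/mol. For the 196 pairs counted in this class, which 103 reactions make up, a barrier's move has a median size of 0.6 kcal/mol, a gap's move one of 0.4 kcal/mol, and eight of ten gaps move by no more than 0.7 kcal/mol; of the 123 pairs with a called gap at B3LYP/def2-SVP the order is the same at B3LYP-D3(BJ)/def2-SVP for 101, the other way round for none and too close to call for 22; the class's count takes in this pair too. If a further pair of this class is in question, the gap at B3LYP-D3(BJ)/def2-SVP is estimated as the gap at B3LYP/def2-SVP, plus or minus 0.7 kcal/mol in eight cases of ten; against a gap's 0.4 kcal/mol, a barrier's own median move is 0.6 kcal/mol: more, but not twice as much; what is counted is what the change of level does to a pair's gap, not the error of either level. This pair's gap moves by 0.7 kcal/mol, within the allowance of 0.7 kcal/mol; the isopropyl member has the lower barrier at B3LYP/def2-SVP; at B3LYP-D3(BJ)/def2-SVP the two are too close to call.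

How often such an estimate holds was counted on some computed cases of the class; for further cases it may hold less often.

On the same geometries the more reliable ωB97M-V/def2-TZVP gives barriers of 25.3 kcal/mol for the isopropyl member and 26.9 kcal/mol for the dimethoxymethyl member.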